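The bonds to account for carry their labels in the step on our board, `CC(=O)OC[N+:4](=[CH2:2])[C-:6](C#N)[C:3](C)=[O:8]>>CC(=O)OC[N:4]1[CH2:2][O:8][C:3](C)=[C:6]1C#N`. We have one bond to make, C2-O8, and nothing in the drawing breaks outright. C2 is the methylene end on N4, and O8 is the carbonyl oxygen on C3. The bonds around them change too: N4-C2 drops to a single bond, C3-O8 drops to a single bond, and C6-C3 rises to a double bond. The drawn reactant has a formal plus on N4 and a formal minus on C6, and the product has neither. C6 keeps its cyano group, C3 its methyl group and N4 its acetoxymethyl group. The ring of the product holds five atoms: N4, C2, O8, C3 and C6. As drawn, from left to right, this step is a ring closure of an acyl azomethine ylide to a 4-oxazoline.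

We locate the saddle point and the minima on both sides at B3LYP-D3(BJ)/def2-SVP, and every other level here is a single point on those geometries. How high is the barrier to closing C2-O8? How far does that number differ from level to level on these geometries? And what is the energy of the whole step at each level? Here the level is B3LYP-D3(BJ)/def2-SVP in the gas phase, energies are told in electronic energy and a barrier is measured from the reactant at its lowest located minimum, save where something else is named.

Let us take the shifts one at a time, starting from the level of the geometry. Set against B3LYP-D3(BJ)/def2-SVP, M06-2X/6-311+G(d,p)//B3LYP-D3(BJ)/def2-SVP raises the barrier, counted from the reactant at its lowest located minimum, by 1.3 kcal/mol; both barriers are in electronic energy in the gas phase. Next on the board, set against B3LYP-D3(BJ)/def2-SVP, M06-2X/def2-TZVP//B3LYP-D3(BJ)/def2-SVP raises the barrier, counted from the reactant at its lowest located minimum, by 1.7 kcal/mol; both barriers are in electronic energy in the gas phase. We write a third line beneath those two: set against B3LYP-D3(BJ)/def2-SVP, ωB97M-V/def2-TZVP//B3LYP-D3(BJ)/def2-SVP lowers the barrier, counted from the reactant at its lowest located minimum, by 1.1 kcal/mol; both barriers are in electronic energy in the gas phase. And on the line below it, set against B3LYP-D3(BJ)/def2-SVP, ωB97X-D/def2-TZVP//B3LYP-D3(BJ)/def2-SVP moves the barrier, counted from the reactant at its lowest located minimum, by 0.1 kcal/mol: the two values count as about the same; both barriers are in electronic energy in the gas phase.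

Now we write down the barriers themselves, in that order, with the level of the geometry at the head and one further single point among them. Level after level on the same structures (the saddle point and the minima on both sides, from B3LYP-D3(BJ)/def2-SVP), the barrier in electronic energy above the reactant at its lowest located minimum in the gas phase reads 4.7 kcal/mol at B3LYP-D3(BJ)/def2-SVP, 6.0 kcal/mol at M06-2X/6-311+G(d,p), 5.7 kcal/mol at M06-2X/6-31G(d), 6.4 kcal/mol at M06-2X/def2-TZVP, 3.6 kcal/mol at ωB97M-V/def2-TZVP and 4.8 kcal/mol at ωB97X-D/def2-TZVP.

Now the reaction energies, from the reactant to the product. The calculation arrives at a -10.5 kcal/mol reaction energy at B3LYP-D3(BJ)/def2-SVP in the gas phase, in electronic energy, between the reactant and the product, each at its lowest located minimum. The single points on those minima give a -14.6 kcal/mol reaction energy at M06-2X/6-311+G(d,p)//B3LYP-D3(BJ)/def2-SVP in the gas phase, in electronic energy, between the reactant and the product, each at its lowest located minimum and a -16.4 kcal/mol reaction energy at M06-2X/6-31G(d)//B3LYP-D3(BJ)/def2-SVP in the gas phase, in electronic energy, between the reactant and the product, each at its lowest located minimum. Next on the board stand a -14.7 kcal/mol reaction energy at M06-2X/def2-TZVP//B3LYP-D3(BJ)/def2-SVP in the gas phase, in electronic energy, between the reactant and the product, each at its lowest located minimum and a -16.2 kcal/mol reaction energy at ωB97M-V/def2-TZVP//B3LYP-D3(BJ)/def2-SVP in the gas phase, in electronic energy, between the reactant and the product, each at its lowest located minimum. The remaining single point gives a -14.8 kcal/mol reaction energy at ωB97X-D/def2-TZVP//B3LYP-D3(BJ)/def2-SVP in the gas phase, in electronic energy, between the reactant and the product, each at its lowest located minimum.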